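`COC(OC)[C:9](=[O:8])[CH2:3][SiH:7](C)C`

A: Start with the groups. C3 is a methylene, bonded to Si7 and to C9. Si7 bears two methyl groups and one hydrogen. C9 is the carbonyl carbon: it holds O8 by a double bond and carries a dimethoxymethyl group, whose carbon bears two methoxy groups.

B: And what is drawn as the change?

A: The step is `COC(OC)[C:9](=[O:8])[CH2:3][SiH:7](C)C>>COC(OC)[C:9]([O:8][SiH:7](C)C)=[CH2:3]`. Si7-O8 forms and Si7-C3 breaks. C3-C9 rises to a double bond, and C9-O8 drops to a single bond. The step drawn here, read from left to right, is a 1,3-shift of a silyl group from carbon to oxygen.

B: What would one have predicted from those structures alone?

A: One would expect a single cyclic arrangement of O8, C9, C3 and Si7, and one would expect the step to pass through it in one stage. The forecaster reasoned that silicon would expand its coordination. It reasoned that O8 should reach Si7 first and that Si7-C3 would stretch only then.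

B: And the position of the transition state, and its height?

A: The forecaster argued that a silicon-oxygen bond should be stronger than a silicon-carbon bond, and it argued that a downhill step should have a central transition state. The forecaster guessed a barrier height from the twist that the silyl group would need over the carbonyl.

B: Good, on to the path. Which energies and bond orders do we use?

A: Energies are given in electronic energy at B3LYP-D3(BJ)/def2-SVP in the gas phase, unless something else is named, and a barrier is counted from the minimum at the reactant end of the path. Bond orders are Wiberg bond orders in the IAO basis.

B: Take Si7-O8 and Si7-C3. Where do they stand on the way up?

A: At 25% of the stretch of the path in which the bonds change the electronic energy at B3LYP-D3(BJ)/def2-SVP in the gas phase is 18.0 kcal/mol above the minimum at the reactant end of the path, with Si7-O8 at 2.33 Å (bond order 0.12), Si7-C3 at 1.97 Å (0.77).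

B: Where does the transition state lie?

A: The transition state lies at 60% of the stretch of the path in which the bonds change. The blind forecast that the transition state would be central holds: judged by how far the bond changes have come at the transition state, 55% on average (under 40% early, over 60% late), the transition state is central; the per cent of the stretch says where it lies on the way, which is another measure.

B: Do the two silicon bonds change together or one after the other?

A: At the transition state, Si7-C3 and Si7-O8 are about equally far along. On the sequence, the blind forecast that Si7-O8 would change before Si7-C3 along the path stays open: the calculation does not settle it. Concerning the shape of the path, the forecast that the path would run in one stage holds: along the path the bonds change in one stage.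

B: How high is the top of the path?

A: The calculation has a barrier of 29.6 kcal/mol in electronic energy above the minimum at the reactant end of the path at ωB97M-V/def2-TZVP//B3LYP-D3(BJ)/def2-SVP in the gas phase. The path's own figure is a barrier of 33.5 kcal/mol in electronic energy above the minimum at the reactant end of the path at B3LYP-D3(BJ)/def2-SVP in the gas phase. The blind forecast of 28.0 kcal/mol for the barrier in electronic energy above the minimum at the reactant end of the path at B3LYP-D3(BJ)/def2-SVP in the gas phase came out 5.5 kcal/mol too low.

B: Past the transition state, where do Si7-O8 and Si7-C3 stand?

A: At 98% of the stretch of the path in which the bonds change the electronic energy at B3LYP-D3(BJ)/def2-SVP in the gas phase is 12.7 kcal/mol above the minimum at the reactant end of the path, with Si7-O8 at 1.77 Å (bond order 0.71), Si7-C3 at 2.72 Å (0.04). At 98% of that stretch the path is not yet at its end: the energy there lies 22.3 kcal/mol above the minimum at the product end of the path. The step has a reaction energy of -9.6 kcal/mol in electronic energy between the minima at the two ends of the path at B3LYP-D3(BJ)/def2-SVP in the gas phase.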